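Methanol and a ketone that bears a methyl group and a methoxymethyl group on its carbonyl carbon stand on the left of the reaction as drawn: `[CH3:3][OH:5].COC[C:7](C)=[O:1]>>[CH2:3]=[O:5].COC[C@H:7](C)[OH:1]`. As drawn, from left to right, this step is an uncatalysed transfer of two hydrogens from an alcohol to a carbonyl group. In methanol, `[CH3:3][OH:5]`, C3 bears H3 and two further hydrogens, and O5 bears H5. In the ketone, `COC[C:7](C)=[O:1]`, C7 is double-bonded to O1 and flanked by the methyl group and the methoxymethyl group, whose ether oxygen lies one carbon away from C7. Two bonds break, H3-C3 and O5-H5, and two form, H3-C7 and H5-O1. C3-O5 rises to a double bond and C7-O1 drops to a single bond. The products are formaldehyde, `[CH2:3]=[O:5]`, and the alcohol `COC[C@H:7](C)[OH:1]`, in which C7 is a new stereocentre bearing the former H3 and O1 bears the former H5. One level throughout, B3LYP-D3(BJ)/def2-SVP, gas phase, geometries and harmonic frequencies included; in this class two molecules meet at the saddle point; each barrier is taken from the separated molecules. At absolute zero the vibrations still hold energy, the zero-point energy; its change up to the saddle point corrects the electronic barrier. A correction of -2.2 kcal/mol leads from this step's barrier of 22.2 kcal/mol in electronic energy to 20.0 kcal/mol with zero-point energy. 131 steps counted for the class: a median correction of -2.4 kcal/mol, four in five between -2.9 kcal/mol and -2.0 kcal/mol; this step's correction lies inside that range. With only the electronic barrier of a further step in hand: take off 2.4 kcal/mol, keep 0.5 kcal/mol as margin; at least four of five counted steps lay inside. Applied here the rule yields 19.8 kcal/mol, the calculation 20.0 kcal/mol; that leaves 0.2 kcal/mol, which is inside the margin. With the geometries unchanged, a better level, ωB97M-V/def2-TZVP, gives this step an electronic barrier of 31.4 kcal/mol.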